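Here is today's step, class: `[nH:6]1[c:1]([nH]c(n2nc(c(c12)Cc1ccc(cc1)F)NC(N)=S)=O)=[S:9].[OH2:8]>>NC(Nc1nn2c([n:6][c:1]([nH]c2=O)[SH:9])c1Cc1ccc(cc1)F)=S.[OH2:8]`. The forecaster thought at once of a relay, with N6 giving H6 to O8 while that same water would pass H8 to S9. The forecaster saw the structures, the bonds that change, the method and the questions, and no number. The step is a proton shift from a nitrogen to the sulfur of the thiocarbonyl group beside it, with water carrying the proton.

Read the drawing yourself before we go on. On the left, H6 is bonded to N6 in the ring, H8 is bonded to O8 of the water, and S9 is doubly bonded to C1, which is bonded to N6. On the right, the former H8 is bonded to S9, the former H6 is bonded to O8, and N6 carries no hydrogen.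

So what should the transition state look like? The forecaster reasoned that sulfur was a poor base towards a neutral water. It concluded that the transfer from N6 to the water should be the further advanced of the two. H6 was expected to be substantially bonded to O8, in a bond stretched well beyond a normal hydroxyl bond. S9-H8 was expected to be nearly formed, but long beside a finished thiol.

And what should the step cost? The forecaster reasoned that a bare shift would be very costly, and it argued that the water relay would allow nearly linear proton transfers. It judged related water-assisted amide and thioamide shifts to be a fair guide. The forecaster expected the softer, more polarisable sulfur and the acidic N6 hydrogen to bring the cost slightly below those shifts.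

Now let us turn to the calculation. The origin of both energies and geometries is a neural network potential, OrbMol v2. The potential approximates ωB97M-V with def2-TZVPD. A small network taught on like steps at the potential's target DFT level adjusted the electronic energies and left the geometries unchanged. Gas-phase electronic energy is meant, counted from the two partners' complex.

How high is the climb? The computation finds a 19.2 kcal/mol barrier; the blind guess of 19.0 kcal/mol for the barrier lay 0.2 kcal/mol too low. Next comes a 9.9 kcal/mol reaction energy, from the first minimum to the last, where the products stay together as one complex. The barrier counts from a single conformer and arrangement of the partners, and a lower one may exist.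

Now you can look at the bonds themselves. The Wiberg bond orders were taken from GFN2-xTB. How far has H6 come off N6? Compare N6-H6 measuring 1.02 Å in the path's first minimum with an N6-H6 distance of 1.51 Å at the saddle. Then compare H8-O8 measuring 0.97 Å at the start of the path with H8-O8 of length 1.18 Å at the saddle. Of the bonds that break, you find N6-H6 with a bond order of 0.20 and H8-O8 with a bond order of 0.51. Around C1, you find C1-N6 with a bond order of 1.43 and C1-S9 with a bond order of 1.25. Of the bonds that form, you find S9-H8 with a bond order of 0.37 and H6-O8 with a bond order of 0.66.

What about the lengths of those two? On the sulfur side, your yardstick is S9-H8 measuring 1.35 Å at the product end. Beside it stands S9-H8 measuring 1.69 Å at the saddle point; the guess of 1.60 Å for S9-H8 was 0.09 Å too short. And on the oxygen side? Here your yardstick is H6-O8 measuring 0.97 Å at the end of the path. The optimised structure has H6-O8 measuring 1.07 Å in the transition state. The guess of 1.20 Å for H6-O8 turned out 0.13 Å too long. The electronic energies contain no zero-point energy, and a hydrogen moves in this step.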